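In `O=C1CC[N+:3](=[CH2:7])[N-:1]1.C[C:6](CO)=[CH2:9]>>C[C@:6]1(CO)[CH2:7][N:3]2CCC(=O)[N:1]2[CH2:9]1` the bonds to be made are C7-C6 and N1-C9. No bond has to be broken outright, but C7-N3 drops to a single bond and C6-C9 drops to a single bond. On the left, C7 is the methylene end of the double bond to N3, which carries the positive formal charge. N1 carries the negative formal charge, stands next to the carbonyl carbon and is bonded to N3 in a five-membered ring. In the other molecule, C6 bears the methyl and hydroxymethyl groups, and C9 is the methylene end of the alkene. On the right, C6, C7, N3, N1 and C9 make up a new five-membered ring, which shares N1 and N3 with the ring already present, and the formal charges are gone.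

The step drawn here, read from left to right, is a 1,3-dipolar cycloaddition of an azomethine imine to an alkene.

The saddle point and the minima on both sides were optimised at B3LYP-D3(BJ)/def2-SVP, and the transition state has the endo shape. Every other level here is a single point on those geometries. How high is this saddle point above the separated molecules? What energy lies between the two sides of the reaction? And how far do these two numbers differ from level to level while the structures stay as they are?

For what comes next, unless the sentence names something else, read every energy as electronic energy at B3LYP-D3(BJ)/def2-SVP in the gas phase and every barrier as measured from the separated molecules. The geometry's own level starts the series, and there the step has a 7.9 kcal/mol barrier above the separated molecules, in electronic energy at B3LYP-D3(BJ)/def2-SVP in the gas phase. Between its two sides the calculation finds a -46.0 kcal/mol reaction energy between the separate, relaxed molecules of the two sides, in electronic energy at B3LYP-D3(BJ)/def2-SVP in the gas phase.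

A second functional now comes in on the same basis set. On those geometries the step has a 6.3 kcal/mol barrier above the separated molecules, in electronic energy at PBE0-D3(BJ)/def2-SVP//B3LYP-D3(BJ)/def2-SVP in the gas phase. For the two sides it yields a -54.7 kcal/mol reaction energy between the separate, relaxed molecules of the two sides, in electronic energy at PBE0-D3(BJ)/def2-SVP//B3LYP-D3(BJ)/def2-SVP in the gas phase. In electronic energy in the gas phase, the change from B3LYP-D3(BJ)/def2-SVP to PBE0-D3(BJ)/def2-SVP//B3LYP-D3(BJ)/def2-SVP lowers the barrier, counted from the separated molecules, by 1.6 kcal/mol.

Next is a third functional, again on that basis set. What stands at the saddle point now? On the same geometries the step has a 9.6 kcal/mol barrier above the separated molecules, in electronic energy at ωB97X-D/def2-SVP//B3LYP-D3(BJ)/def2-SVP in the gas phase. Its figure for the two sides is a -55.0 kcal/mol reaction energy between the separate, relaxed molecules of the two sides, in electronic energy at ωB97X-D/def2-SVP//B3LYP-D3(BJ)/def2-SVP in the gas phase. In electronic energy in the gas phase, the change from B3LYP-D3(BJ)/def2-SVP to ωB97X-D/def2-SVP//B3LYP-D3(BJ)/def2-SVP raises the barrier, counted from the separated molecules, by 1.7 kcal/mol.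

The last level keeps that third functional and changes the basis set alone. What do the same structures give then? The saddle point stands at a 12.4 kcal/mol barrier above the separated molecules, in electronic energy at ωB97X-D/6-311+G(d,p)//B3LYP-D3(BJ)/def2-SVP in the gas phase. The two sides are separated by a -48.6 kcal/mol reaction energy between the separate, relaxed molecules of the two sides, in electronic energy at ωB97X-D/6-311+G(d,p)//B3LYP-D3(BJ)/def2-SVP in the gas phase. In electronic energy in the gas phase, the change from B3LYP-D3(BJ)/def2-SVP to ωB97X-D/6-311+G(d,p)//B3LYP-D3(BJ)/def2-SVP raises the barrier, counted from the separated molecules, by 4.5 kcal/mol.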